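`COC(=O)[N-:6][N+:5](C)=[CH2:9].Fc1ccc([C:4]#[CH:7])cc1>>COC(=O)[N:6]1[N:5](C)[CH2:9][CH:7]=[C:4]1c1ccc(F)cc1`

`COC(=O)[N-:6][N+:5](C)=[CH2:9].COB(OC)[C:4]#[CH:7]>>COB(OC)[C:4]1=[CH:7][CH2:9][N:5](C)[N:6]1C(=O)OC`

The two reactions shown share their class: either one, taken from left to right as drawn, is a 1,3-dipolar cycloaddition of an azomethine imine to an alkyne.

The single change between the two reactions is the group on C4: a 4-fluorophenyl group in the 4-fluorophenyl member, a dimethoxyboryl group in the dimethoxyboryl member. The left-hand side of each reaction holds two molecules. One is the same azomethine imine in both members: its methylene end, C9, is doubly bonded to N5, which bears a methyl group and the positive formal charge, and N5 is joined to N6, which bears the negative formal charge and a methyl ester group. The other is a terminal alkyne, with a hydrogen on C7 and the varied group on C4. The right-hand side of each reaction is one uncharged molecule with a five-membered ring. Two bonds form, C9-C7 and N6-C4, and these close the ring. C9-N5 drops to a single bond. The triple bond C7-C4 appears on the right-hand side as a double bond within the ring. The formal charges on N5 and N6 are gone. The varied group sits directly on an atom whose bonds change, on both sides of the arrow: on the alkyne carbon C4 on the left-hand side, and on the right-hand side on the ring carbon C4, which also carries the new bond to N6. In the 4-fluorophenyl member a benzene ring carbon is attached to C4 and the fluorine stands on the opposite carbon of that benzene ring; in the dimethoxyboryl member boron is attached to C4 and carries the two methoxy groups.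

Which member has the lower, that is the more negative, reaction energy is said only for differences above 1.0 kcal/mol; the four numbers rest on the structures optimised in the gas phase; both reaction energies are defined alike: the difference between the separate, relaxed molecules of the two sides, with the left-hand side subtracted; the reaction energies compared are electronic ones, from the single level B3LYP-D3(BJ)/def2-SVP.

In the gas phase the reaction energy of the 4-fluorophenyl member is -66.1 kcal/mol and that of the dimethoxyboryl member -65.3 kcal/mol; with a difference of 0.8 kcal/mol no lower member is named.

The reaction energies in a conductor-like polarizable continuum model of acetonitrile are -60.8 kcal/mol (the 4-fluorophenyl member) and -58.7 kcal/mol (the dimethoxyboryl member): the 4-fluorophenyl member is lower in reaction energy by 2.1 kcal/mol.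

The dimethoxyboryl member's reaction energy less the 4-fluorophenyl member's equals the energy of an exchange on paper, in which the dimethoxyboryl member's reaction runs forwards and the 4-fluorophenyl member's backwards.

Putting the conductor-like model of acetonitrile in place of the gas phase shifts the 4-fluorophenyl member's reaction energy by +5.3 kcal/mol and the dimethoxyboryl member's by +6.6 kcal/mol; that takes the difference from +0.8 kcal/mol to +2.1 kcal/mol: a change of 1.3 kcal/mol.

From 92 reactions of this class 79 pairs were formed and counted: signs aside, the median is 5.1 kcal/mol for a reaction energy's shift and 0.7 kcal/mol for a difference's change, and 1.6 kcal/mol bounds the change in eight pairs out of ten; for the 55 pairs that can be ranked in the gas phase, the ranking in the conductor-like model of acetonitrile is the same in 52, reversed in none and too close to call in 3; this pair is one of the pairs counted for the class.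

In the case of one more pair from this class, the difference in the gas phase is kept as the estimate in the conductor-like model of acetonitrile, with 1.6 kcal/mol either way covering eight cases out of ten; the ranking is kept in 52 of 55 ranked pairs; a difference changes by 0.7 kcal/mol in the median, a reaction energy on its own shifts by 5.1 kcal/mol: at least twice as much; the counts compare one setting with the other and give no verdict on the continuum model.

For this pair the rule is off by 1.3 kcal/mol, a miss within the 1.6 kcal/mol that covers eight pairs in ten; no ranking can be given in the gas phase; in the conductor-like model of acetonitrile the 4-fluorophenyl member is the lower.

How often such an estimate holds was counted on some computed cases of the class; for further cases it may hold less often.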